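How do I read this step from its structures, and how high is its barrier?

Let us begin with the reactant as drawn, `COc1ccccc1[C:6]1=[CH:3][C@@H:7](C)[C:5](=[O:8])[CH2:9]1`. It has a five-membered carbon ring made of C5, C6, C3, C7 and C9. C5 is a carbonyl carbon, double-bonded to O8 and flanked by C7 and C9. C7 carries a methyl group and one hydrogen and is a stereocentre as drawn, and C9 is a methylene carbon. C6 and C3 share the double bond of the ring. C6 carries an ortho-methoxyphenyl group, and C3 carries one hydrogen.

The whole step as drawn is `COc1ccccc1[C:6]1=[CH:3][C@@H:7](C)[C:5](=[O:8])[CH2:9]1>>COc1ccccc1[C:6](/[CH:3]=[CH:7]\C)=[CH2:9].[C-:5]#[O+:8]`.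

The step drawn here, read from left to right, is a cheletropic loss of carbon monoxide from a cyclic ketone to a diene.

Now take the bonds one at a time. C7-C5 breaks and C9-C5 breaks, so the ring opens at both sides of C5, and C5 departs with O8 as carbon monoxide, `[C-:5]#[O+:8]`. C5-O8, a double bond in the ketone, is drawn as a triple bond in that small molecule. In the chain of four carbons that stays behind, C3-C6 drops to a single bond. C7-C3 rises to a double bond, and C6-C9 rises to a double bond. The new open-chain molecule is the diene `COc1ccccc1[C:6](/[CH:3]=[CH:7]\C)=[CH2:9]`: C9 is now a terminal methylene group, C6 keeps the ortho-methoxyphenyl group, and C7 is no longer a stereocentre, bearing its methyl group cis to C6 across C7-C3 as drawn.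

Electronic energies in the gas phase, barriers from the reactant at its lowest located minimum; both levels on geometries from B3LYP-D3(BJ)/def2-SVP. This step's barrier is 60.8 kcal/mol at B3LYP/def2-SVP and 59.3 kcal/mol at B3LYP-D3(BJ)/def2-SVP: it moves by -1.5 kcal/mol. Its class, 378 steps computed alike, has a median of -1.1 kcal/mol for that change, with eight of ten from -1.8 kcal/mol to -0.6 kcal/mol: this step lies inside that span. For a next step of this class computed alike: add the class's median to the barrier at B3LYP/def2-SVP and allow for 0.7 kcal/mol: so near the sum came to the barrier at B3LYP-D3(BJ)/def2-SVP in eight of ten or more of these steps. On this step itself 60.8 kcal/mol with the median added gives 59.7 kcal/mol, 0.4 kcal/mol from the 59.3 kcal/mol at B3LYP-D3(BJ)/def2-SVP: within that allowance.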